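How high is the barrier of the step `COC/[C:1](=[C:6](\C)[N-:3][N+:2]#[C:8]C)[CH3:5]>>COC[C:1](/[C:6](C)=[N:3]\[N:2]=[CH:8]\C)=[CH2:5]`, and how does that number depend on the kind of energy and the level of theory? H5-C5 has to break and H5-C8 has to form. H5 starts on C5, a methyl carbon attached to C1, and C8 is the carbon triply bound to N2 in the drawing. The hydrogen therefore travels from one end of the chain C5, C1, C6, N3, N2, C8 to the other. Along that chain, C5-C1 rises to a double bond, C1-C6 drops to a single bond and C6-N3 rises to a double bond. N2-C8 is drawn triple in the reactant and double in the product, and the formal charges on N2 and N3 are gone from the product. The step drawn here, read from left to right, is a [1,6] shift of hydrogen from a methyl group, cis to the dipole on the far carbon of the vinyl group, to the nitrile carbon of an N-vinyl nitrile imine, giving an azine. This shift is one of two rival steps of this nitrile imine, and this calculation does not show it to beat the other, ring closure to a 4H-pyrazole.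

What does it cost to reach the saddle point between these two structures, and which number is meant by the barrier? Unless the sentence names something else, read every energy as electronic energy at ωB97M-V/def2-TZVP on geometries from B3LYP-D3(BJ)/def2-SVP in the gas phase and every barrier as measured from the reactant at its lowest located minimum. The calculation gives a barrier of 23.7 kcal/mol in electronic energy above the reactant at its lowest located minimum at ωB97M-V/def2-TZVP//B3LYP-D3(BJ)/def2-SVP in the gas phase.

Now the kinds of energy, one at a time. With the zero-point term included, the step has a barrier of 21.0 kcal/mol in electronic energy with zero-point energy above the reactant at its lowest located minimum at ωB97M-V/def2-TZVP//B3LYP-D3(BJ)/def2-SVP in the gas phase. Enthalpy comes next, with a barrier of 20.1 kcal/mol in enthalpy above the reactant at its lowest located minimum at ωB97M-V/def2-TZVP//B3LYP-D3(BJ)/def2-SVP in the gas phase. Free energy then gives a barrier of 22.6 kcal/mol in free energy (harmonic, 1 atm) above the reactant at its lowest located minimum at ωB97M-V/def2-TZVP//B3LYP-D3(BJ)/def2-SVP in the gas phase.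

The treatment of low modes after Grimme gives each vibration an entropy between that of a harmonic oscillator and that of a free rotor, nearer the rotor the softer the vibration, and it leaves zero-point energy and enthalpy harmonic. With that treatment the step has a barrier of 22.1 kcal/mol in free energy (low modes after Grimme, 1 atm) above the reactant at its lowest located minimum at ωB97M-V/def2-TZVP//B3LYP-D3(BJ)/def2-SVP in the gas phase.

The standard state is the last thing varied. The harmonic treatment then gives a barrier of 22.6 kcal/mol in free energy (harmonic, 1 M) above the reactant at its lowest located minimum at ωB97M-V/def2-TZVP//B3LYP-D3(BJ)/def2-SVP in the gas phase. The treatment of low modes gives a barrier of 22.1 kcal/mol in free energy (low modes after Grimme, 1 M) above the reactant at its lowest located minimum at ωB97M-V/def2-TZVP//B3LYP-D3(BJ)/def2-SVP in the gas phase.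

What do other levels of theory give on the same geometries? One set of structures, the saddle point and the minima on both sides as optimised at B3LYP-D3(BJ)/def2-SVP, gives a barrier in electronic energy above the reactant at its lowest located minimum in the gas phase of 22.8 kcal/mol at B3LYP-D3(BJ)/def2-SVP, 23.4 kcal/mol at B3LYP/6-31G(d), 24.5 kcal/mol at M06-2X/6-311+G(d,p), 22.7 kcal/mol at ωB97X-D/6-311+G(d,p) and 23.7 kcal/mol at ωB97M-V/def2-TZVP.

How does each of them stand against the level of the geometries? With B3LYP-D3(BJ)/def2-SVP as the reference, B3LYP/6-31G(d)//B3LYP-D3(BJ)/def2-SVP moves the barrier, counted from the reactant at its lowest located minimum, by no more than 0.6 kcal/mol, in electronic energy in the gas phase: the two values count as about the same. With B3LYP-D3(BJ)/def2-SVP as the reference, M06-2X/6-311+G(d,p)//B3LYP-D3(BJ)/def2-SVP gives a barrier, counted from the reactant at its lowest located minimum, that is 1.7 kcal/mol higher, in electronic energy in the gas phase. With B3LYP-D3(BJ)/def2-SVP as the reference, ωB97X-D/6-311+G(d,p)//B3LYP-D3(BJ)/def2-SVP moves the barrier, counted from the reactant at its lowest located minimum, by no more than 0.1 kcal/mol, in electronic energy in the gas phase: the two values count as about the same.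

Where does the step lead? The path has a -23.0 kcal/mol reaction energy in electronic energy between the minima at the two ends of the path at B3LYP-D3(BJ)/def2-SVP in the gas phase. It also has a -28.7 kcal/mol reaction energy in electronic energy between the minima at the two ends of the path at ωB97M-V/def2-TZVP//B3LYP-D3(BJ)/def2-SVP in the gas phase.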